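`CO[C:9]1=[C:8]([Si](C)(C)C)[CH2:4][N:2]=[N:1][CH2:5]1`

A methoxy group stands on C9 and a trimethylsilyl group on C8, the two carbons of the ring double bond in `CO[C:9]1=[C:8]([Si](C)(C)C)[CH2:4][N:2]=[N:1][CH2:5]1>>CO[C:9]([C:8]([Si](C)(C)C)=[CH2:4])=[CH2:5].[N:2]#[N:1]`. C8 is joined to the methylene carbon C4, and C9 to the methylene carbon C5. Each methylene carbon carries one nitrogen of the azo unit: C4 is bonded to N2, C5 is bonded to N1, and N1 and N2 share a double bond. The reactant is thus a six-membered ring of four carbons and two nitrogens, and its two double bonds are separated on each side by one methylene carbon. Neither methylene carbon bears anything but hydrogen, and the two substituents stand on the alkene carbons, one bond away from the carbons attached to nitrogen.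

On the product side the two nitrogens leave as dinitrogen, which holds no carbon, so C4-N2 and C5-N1 must both break. N1-N2 rises to a triple bond. The open chain that remains has four carbons in a row: C4, C8, C9, C5. Valence settles the rest: C4-C8 rises to a double bond, C9-C5 rises to a double bond, and C8-C9 drops to a single bond. The one double bond of the ring thus gives way to two double bonds at the ends of the chain, and the product is a diene with the methoxy group and the trimethylsilyl group on its two inner carbons. All six bond changes are written in the same step.

No structure was relaxed in a solvent: each number there rests on single points at the gas-phase geometries and is set against the gas phase; energies are electronic, at B3LYP-D3(BJ)/def2-SVP, the barrier counted from the minimum at the reactant end of the path; 0.5 kcal/mol or less counts as about the same. For this loss of dinitrogen the calculation finds a barrier of 9.2 kcal/mol in the gas phase. For acetonitrile, the conductor-like model raises the barrier by 2.2 kcal/mol; SMD raises it by 2.9 kcal/mol. For toluene, the conductor-like model raises the barrier by 1.2 kcal/mol; SMD raises it by 1.7 kcal/mol. In the conductor-like model the barrier comes out 1.0 kcal/mol higher in acetonitrile than in toluene. The charges are IAO charges. The labelled atoms are the methylene carbons C4 and C5, the azo nitrogens N1 and N2, and the alkene carbons C8 and C9: at them C4-N2 and C5-N1 break, C4-C8 and C9-C5 rise to double bonds, N1-N2 rises to a triple bond, and C8-C9 drops to a single bond. At the transition state the labelled atoms bear about as much charge, signs aside, as at the reactant end of the path. Of every 100 steps computed alike whose labelled atoms bear about as much charge, signs aside, at the transition state, acetonitrile in the conductor-like model lowers the barrier in 54, leaves it about the same in 33 and raises it in 13: this step is one of the 13 with the higher barrier; in SMD acetonitrile raises this step's barrier.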